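Let us put the step on the board and look at what sits on the reacting atoms: `CC/[CH:3]=[N+:6](/C)[O-:1].C[C:5](C)=[CH:7][N+](=O)[O-]>>CC[C@@H:3]1[N:6](C)[O:1][C@@H:7]([N+](=O)[O-])[C:5]1(C)C`. In the left-hand molecule, C3 carries an ethyl group and one hydrogen, and it is double-bonded to N6. N6 carries a methyl group and the positive charge, and O1, bonded to N6, carries the negative charge. In the partner, C5 carries two methyl groups, while C7 carries one hydrogen and the nitro group. So one end of the alkene has two carbon substituents, and the other has the nitro group and a hydrogen.

As drawn, from left to right, this step is a 1,3-dipolar cycloaddition of a nitrone to an alkene.

Comparing the two sides of the arrow, we see that two bonds form, C3-C5 and O1-C7. C3-N6 drops to a single bond, and C5-C7 drops to a single bond. In the product, C3, N6, O1, C7 and C5 are linked in a ring, with the ethyl group still on C3 and the nitro group still on C7.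

Now for the calculation. The saddle point and the minima on both sides are optimised at B3LYP-D3(BJ)/def2-SVP, and every other level is a single point on those geometries. At the saddle point the reacting atoms form a ring of five atoms, and the shape is endo, with nitro as the reference group.

So we have some open questions. What does each of the other levels do to the barrier, and in which direction? How high is the barrier at each level? And what does each level give for the reaction energy? We need a convention on the board before we write any energy. The setting, unless another is named: electronic energy, B3LYP-D3(BJ)/def2-SVP, the gas phase, with a barrier measured from the separated molecules.

We take the shifts before the barriers, starting with the dispersion term: at B3LYP-D3(BJ)/def2-SVP, in electronic energy, the D3(BJ) dispersion term lowers the barrier, counted from the separated molecules, by 10.8 kcal/mol. Now we go to the other functional on the same basis set: set against B3LYP-D3(BJ)/def2-SVP, ωB97X-D/def2-SVP//B3LYP-D3(BJ)/def2-SVP raises the barrier, counted from the separated molecules, by 1.7 kcal/mol; both barriers are in electronic energy in the gas phase. Then we keep that functional and go to the other basis set: set against B3LYP-D3(BJ)/def2-SVP, ωB97X-D/def2-TZVP//B3LYP-D3(BJ)/def2-SVP raises the barrier, counted from the separated molecules, by 8.4 kcal/mol; both barriers are in electronic energy in the gas phase.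

Now the barriers themselves, starting from the level of the geometry. Here the saddle point has a barrier that comes to 11.3 kcal/mol in electronic energy above the separated molecules at B3LYP-D3(BJ)/def2-SVP in the gas phase. With the dispersion term left out, the calculation arrives at a barrier that comes to 22.1 kcal/mol in electronic energy above the separated molecules at B3LYP/def2-SVP//B3LYP-D3(BJ)/def2-SVP in the gas phase. Next on the board we write a barrier that comes to 13.0 kcal/mol in electronic energy above the separated molecules at ωB97X-D/def2-SVP//B3LYP-D3(BJ)/def2-SVP in the gas phase. The final entry in this column is a barrier that comes to 19.7 kcal/mol in electronic energy above the separated molecules at ωB97X-D/def2-TZVP//B3LYP-D3(BJ)/def2-SVP in the gas phase.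

What about the product side of the arrow? We start a second column and keep the same order of levels. At the top goes a -30.0 kcal/mol reaction energy in electronic energy between the separate, relaxed molecules of the two sides at B3LYP-D3(BJ)/def2-SVP in the gas phase. Beneath it we write a -19.3 kcal/mol reaction energy in electronic energy between the separate, relaxed molecules of the two sides at B3LYP/def2-SVP//B3LYP-D3(BJ)/def2-SVP in the gas phase. The third line carries a -37.6 kcal/mol reaction energy in electronic energy between the separate, relaxed molecules of the two sides at ωB97X-D/def2-SVP//B3LYP-D3(BJ)/def2-SVP in the gas phase. The column closes with a -30.2 kcal/mol reaction energy in electronic energy between the separate, relaxed molecules of the two sides at ωB97X-D/def2-TZVP//B3LYP-D3(BJ)/def2-SVP in the gas phase.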